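Let us start with what stands on the board. In `COC(=O)[C:7](C#N)=[N+:4]=[N-:1]` the carbon C7 carries a methyl ester group and a cyano group, and it is joined to N4, which bears a formal positive charge; the terminal N1 bears the negative one. The partner `N#CC[CH:5]=[CH2:3]` has an unsubstituted methylene end, C3, and next to it C5, which holds a cyanomethyl group. In the product `COC(=O)[C@:7]1(C#N)[N:4]=[N:1][C@@H:5](CC#N)[CH2:3]1` we read two new bonds: C7-C3 forms and N1-C5 forms. Along with that, C7-N4 drops to a single bond and C3-C5 drops to a single bond, so a ring of five atoms stands in the drawn product, with C7 and C5 as stereocentres.

At the saddle point the reacting atoms form a ring of five atoms, and the ester carbonyl group is s-cis to the reacting C7-N4 double bond. The saddle point and the minima on both sides are optimised at B3LYP-D3(BJ)/def2-SVP; the other levels we have are single points on those geometries.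

What do we want to learn? How high is the barrier, and what does it do when we go from the geometry's own level to each of the others? For the conventions: the level is B3LYP-D3(BJ)/def2-SVP in the gas phase and the energies are given in electronic energy, unless something else is named; a barrier is counted from the separated molecules.

We take the shifts in turn, beginning with the levels of small basis set. In electronic energy in the gas phase, the change from B3LYP-D3(BJ)/def2-SVP to PBE0-D3(BJ)/def2-SVP//B3LYP-D3(BJ)/def2-SVP moves the barrier, counted from the separated molecules, by 0.6 kcal/mol, which counts as about the same. Next on the board, in electronic energy in the gas phase, the change from B3LYP-D3(BJ)/def2-SVP to M06-2X/6-31G(d)//B3LYP-D3(BJ)/def2-SVP raises the barrier, counted from the separated molecules, by 2.3 kcal/mol. Then we come to the three remaining levels. In electronic energy in the gas phase, the change from B3LYP-D3(BJ)/def2-SVP to ωB97X-D/def2-SVP//B3LYP-D3(BJ)/def2-SVP raises the barrier, counted from the separated molecules, by 3.9 kcal/mol. In electronic energy in the gas phase, the change from B3LYP-D3(BJ)/def2-SVP to ωB97X-D/6-311+G(d,p)//B3LYP-D3(BJ)/def2-SVP raises the barrier, counted from the separated molecules, by 4.6 kcal/mol. And finally, in electronic energy in the gas phase, the change from B3LYP-D3(BJ)/def2-SVP to ωB97M-V/def2-TZVP//B3LYP-D3(BJ)/def2-SVP raises the barrier, counted from the separated molecules, by 4.8 kcal/mol.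

Now we write the barriers themselves in a column. On the geometry's own level the calculation finds a barrier of 16.8 kcal/mol in electronic energy above the separated molecules at B3LYP-D3(BJ)/def2-SVP in the gas phase. Below it we put a barrier of 16.3 kcal/mol in electronic energy above the separated molecules at PBE0-D3(BJ)/def2-SVP//B3LYP-D3(BJ)/def2-SVP in the gas phase. The third entry is a barrier of 19.1 kcal/mol in electronic energy above the separated molecules at M06-2X/6-31G(d)//B3LYP-D3(BJ)/def2-SVP in the gas phase. After that we have a barrier of 20.7 kcal/mol in electronic energy above the separated molecules at ωB97X-D/def2-SVP//B3LYP-D3(BJ)/def2-SVP in the gas phase. Then comes a barrier of 21.4 kcal/mol in electronic energy above the separated molecules at ωB97X-D/6-311+G(d,p)//B3LYP-D3(BJ)/def2-SVP in the gas phase. The column closes with a barrier of 21.7 kcal/mol in electronic energy above the separated molecules at ωB97M-V/def2-TZVP//B3LYP-D3(BJ)/def2-SVP in the gas phase.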